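How does the reaction `CC(=O)N1[CH2:7][CH:9]=[C:1](C(C)C)[CH2:3]1>>CC(=O)n1[cH:7][cH:9][c:1](C(C)C)[cH:3]1.[H][H]` run from one end of its path to the other, and how high is its barrier?

C3 and C7 each stand next to the ring nitrogen, which carries the acetyl group. C1 bears the isopropyl group, is joined to C3 and shares the ring double bond with C9, and C9 is joined to C7. The two hydrogens that leave are H3 on C3 and H7 on C7. As drawn, from left to right, this step is a loss of dihydrogen from a five-membered ring (a 1,4-elimination across the ring). The bonds H7-C7 and C3-H3 break, and the new bond H7-H3 forms.

From the structures one would expect the two hydrogens to leave in one concerted motion across the ring. The forecaster reasoned that two strong carbon-hydrogen bonds had to stretch at once, and that the hydrogens had to approach each other at a geometry poorly suited to the forming bond. It expected the gain from forming the delocalised ring to offset much of that cost. The forecaster argued that the acetyl group would pull the nitrogen lone pair into the amide and weaken that gain. The forecaster judged the barrier from these costs and gains. The forecaster reasoned that only the remote isopropyl group broke the near-symmetry of the ring, so the two carbon-hydrogen bonds should stretch nearly in step. The hydrogen-hydrogen bond should form as they break. The transition state should sit midway along the path, and the path should run in a single stage with no intermediate plateau.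

For the energies that come next, here the level is B3LYP-D3(BJ)/def2-SVP in the gas phase, energies are told in electronic energy and a barrier is measured from the minimum at the reactant end of the path, save where something else is named. As for the bonds, by bond order is meant the Wiberg bond order in the IAO basis, by charge the IAO charge.

The atoms to look at on the climb are H7, H3, C7 and C3. 7% into the stretch of the path in which the bonds change, the electronic energy at B3LYP-D3(BJ)/def2-SVP in the gas phase stands at 34.7 kcal/mol above the minimum at the reactant end of the path; H7-H3 is 1.57 Å long (bond order 0.06), H7-C7 is 1.22 Å long (0.84), C3-H3 is 1.23 Å long (0.84).

Where does the transition state lie? The transition state is reached at 36% of the stretch of the path in which the bonds change. The blind forecast that the transition state would be central holds: early or late is judged here by the bond orders: on average the three forming and breaking bonds have come 46% of their way at the transition state (early under 40%, late over 60%), which makes it central; the place on the way, in per cent of the stretch, is a second measure.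

How high is it? The calculation gives a barrier that comes to 60.7 kcal/mol above the minimum at the reactant end of the path, in electronic energy at ωB97M-V/def2-TZVP//B3LYP-D3(BJ)/def2-SVP in the gas phase. The path itself has a barrier that comes to 58.0 kcal/mol above the minimum at the reactant end of the path, in electronic energy at B3LYP-D3(BJ)/def2-SVP in the gas phase. The blind forecast of 45.0 kcal/mol for the barrier in electronic energy above the minimum at the reactant end of the path at B3LYP-D3(BJ)/def2-SVP in the gas phase turned out 13.0 kcal/mol too low.

Do the bonds change together or one after the other? The blind forecast that the two bonds would change together along the path holds: along the path C3-H3 and H7-C7 change together. Along the path H7-C7 and H7-H3 change together, and along the path C3-H3 and H7-H3 change together.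

How many stages does the path have? The blind forecast that the path would run in one stage holds: the path has a single stage.

The descent is read on H7-H3, H7-C7 and C3-H3. 75% into the stretch of the path in which the bonds change, the electronic energy at B3LYP-D3(BJ)/def2-SVP in the gas phase stands at 40.1 kcal/mol above the minimum at the reactant end of the path; H7-H3 is 0.78 Å long (bond order 0.86), H7-C7 is 1.91 Å long (0.10), C3-H3 is 1.91 Å long (0.10). The path goes on beyond the point at 75% of that stretch: the energy there is still 25.3 kcal/mol above the minimum at the product end of the path. The step has a reaction energy that comes to 14.8 kcal/mol between the minima at the two ends of the path, in electronic energy at B3LYP-D3(BJ)/def2-SVP in the gas phase.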